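The forecaster thought of the diazo group beside the carbonyl. The step on the page runs `COC(=O)c1ccc(C[CH2:7][C:5](=O)[CH:3]=[N+:2]=[N-:9])cc1>>COC(=O)c1ccc(C[CH2:7][CH:3]=[C:5]=O)cc1.[N:2]#[N:9]`. On the left, C3 carries the diazo group and sits next to the carbonyl carbon C5, and C5 holds C7 of the chain that leads to the ring with its ester group. On the right, dinitrogen stands apart, C7 is bonded to C3, and C3 and C5 are doubly bonded, with the oxygen still on C5. C3-N2 and C7-C5 break, and C7-C3 forms.

The step drawn here, read from left to right, is a Wolff rearrangement.

The forecaster reasoned that C7 is a primary alkyl carbon that would migrate reasonably well, though less readily than an aryl group or hydrogen. The forecaster judged that the ring lay too remote from C7 to influence the step. The forecaster reasoned that the carbonyl oxygen on C5 would help as C7 departed. Nitrogen leaving at the same moment should assist the migration and take a little off the barrier. The forecaster expected nitrogen loss to lead. C3-N2 should have stretched well beyond its length in the reactant by the transition state. C7 should have only begun to bridge toward C3. The forecaster concluded that the transition state should stand in the middle of the path, with nitrogen departure far along and the carbon skeleton only partly reorganised.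

Now to the optimised structures, beginning with the bond to nitrogen. It starts from C3-N2 at 1.31 Å at the reactant end of the path and stands at C3-N2 at 2.14 Å at the transition state. The forecast of 1.85 Å for C3-N2 was 0.29 Å too short.

For the new carbon bond, the path ends with C7-C3 at 1.52 Å at the product end of the path and passes through C7-C3 at 2.22 Å at the transition state. The forecast of 2.15 Å for C7-C3 was 0.07 Å too short, which counts as a hit.

The bond that C7 leaves starts from C7-C5 at 1.53 Å at the reactant end of the path and passes through C7-C5 at 1.60 Å at the transition state.

Distances alone give a rough view of how far each change has gone, and bond orders give a second one. Here, by bond order is meant the Wiberg bond order in the IAO basis, by charge the IAO charge, at B3LYP-D3(BJ)/def2-SVP. The three drawn changes appear as C3-N2 with a bond order of 0.23 at the transition state, C7-C3 with a bond order of 0.19 and C7-C5 with a bond order of 0.78. The departing dinitrogen and the new link between C3 and C5 appear as N2-N9 with a bond order of 2.92 and C5-C3 with a bond order of 1.42. On the nitrogen attached to C3, the charge runs from N2 with a charge of 0.26 e at the reactant end of the path to N2 with a charge of 0.03 e at the transition state.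

Where, then, does the transition state stand on the path? C3-N2 has covered 83% of the way to its product bond order. For the two bonds at C7, C7-C3 has covered 19% of the way to its product bond order, and C7-C5 has covered 20% of the way to its product bond order. On average the three forming and breaking bonds stand at 40% of their change in bond order. The blind forecast that the transition state would be central holds: the saddle point is central.

The energies come next. Energies are given in electronic energy with zero-point energy at ωB97M-V/def2-TZVP//B3LYP-D3(BJ)/def2-SVP in the gas phase, unless something else is named, and a barrier is counted from the minimum at the reactant end of the path. For the whole step, the calculation gives a reaction energy of -35.1 kcal/mol in electronic energy with zero-point energy between the minima at the two ends of the path at ωB97M-V/def2-TZVP//B3LYP-D3(BJ)/def2-SVP in the gas phase.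

Does a surrounding medium shift the climb? Going from the gas phase to a conductor-like polarizable continuum model of acetonitrile at B3LYP-D3(BJ)/def2-SVP, in electronic energy, lowers the barrier, counted from the reactant at its lowest located minimum, by 1.1 kcal/mol. Going from the gas phase to the SMD (solvation model based on density) continuum model of acetonitrile at B3LYP-D3(BJ)/def2-SVP, in electronic energy, moves the barrier, counted from the reactant at its lowest located minimum, by 0.7 kcal/mol, which counts as about the same. Going from the gas phase to a conductor-like polarizable continuum model of toluene at B3LYP-D3(BJ)/def2-SVP, in electronic energy, moves the barrier, counted from the reactant at its lowest located minimum, by 0.6 kcal/mol, which counts as about the same. Going from the gas phase to the SMD (solvation model based on density) continuum model of toluene at B3LYP-D3(BJ)/def2-SVP, in electronic energy, moves the barrier, counted from the reactant at its lowest located minimum, by 0.5 kcal/mol, which counts as about the same.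

Now the climb itself, across the methods tried. On the geometries optimised at B3LYP-D3(BJ)/def2-SVP, the saddle point's and those of the minima on both sides, the barrier in electronic energy with zero-point energy above the minimum at the reactant end of the path in the gas phase comes to 40.6 kcal/mol at B3LYP-D3(BJ)/def2-SVP, 37.4 kcal/mol at B3LYP-D3(BJ)/6-31G(d), 40.2 kcal/mol at PBE0-D3(BJ)/def2-TZVP, 42.3 kcal/mol at ωB97X-D/def2-SVP and 31.7 kcal/mol at ωB97M-V/def2-TZVP. The blind forecast of 28.0 kcal/mol for the barrier in electronic energy with zero-point energy above the minimum at the reactant end of the path at ωB97M-V/def2-TZVP//B3LYP-D3(BJ)/def2-SVP in the gas phase was 3.7 kcal/mol too low.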